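`[Pd+:1]([c:2]1c(c(/N=C/c2coc3c(cccc3)c2=O)ccc1)O)(<-[OH:6][B-:4]([c:3]1cccs1)(O)O)<-[P:5](c1ccccc1)(c1ccccc1)c1ccccc1`

Next to the metal Pd1 sit an aryl ring attached at C2, a phosphorus donor at P5 and the oxygen O6 of a boronate. The step reads: `[Pd+:1]([c:2]1c(c(/N=C/c2coc3c(cccc3)c2=O)ccc1)O)(<-[OH:6][B-:4]([c:3]1cccs1)(O)O)<-[P:5](c1ccccc1)(c1ccccc1)c1ccccc1>>[Pd:1]([c:2]1c(c(ccc1)/N=C/c1c(=O)c2ccccc2oc1)O)([c:3]1cccs1)(<-[P:5](c1ccccc1)(c1ccccc1)c1ccccc1)<-[OH:6][B:4](O)O` The phosphine is triphenylphosphine, bound through P5. Boron B4 carries O6, two further hydroxyl groups and a thienyl ring attached at C3. The aryl ring bears a hydroxyl group next to C2 and, beside that group, an imine that leads to a chromone ring. C3 already touches Pd1 at the start, though the drawing shows no bond between the two. What happens here is a transmetalation from boron to palladium. The bond Pd1-C3 is completed, and C3-B4 is lost. This is a single step of the cycle, from a complex taken as already formed. The answer sets a forecast made from the drawing alone beside a calculation. Behind energies and coordinates stands a neural network potential, OrbMol v2.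

The forecaster, with only the drawing in hand, judged that C3 already leaned into the open site opposite P5, with the ring of Pd1, O6, B4 and C3 in effect closed, so that little reorganisation remained beyond a slide of C3 from boron onto palladium. The electron-rich thiophene ring looked like a very good migrating group, held only weakly by a tetrahedral, formally anionic boron. The strain of that ring and the strongly donating aryl group at C2, which loosened Pd1-O6 from the opposite side, seemed to help, while P5 opposite C3 was thought to resist somewhat, and a modest barrier was forecast. The forecaster also judged the step clearly downhill, as the charge separation between cationic palladium and anionic boron collapsed and a strong palladium-carbon bond formed, at the cost of two neighbouring carbon ligands and a weak oxygen contact. At the transition state the forecaster pictured Pd1-C3 as already fairly near bonded and C3-B4 as only moderately stretched, an early-to-middle saddle point in keeping with a downhill step.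

The potential mimics ωB97M-V with def2-TZVPD. The energies come next. The scale is gas-phase electronic energy, from the first minimum. The path climbs to a saddle point 11.0 kcal/mol above the start. A single initial conformer lies behind the barrier. Set against this, the guess for the barrier, 9.0 kcal/mol, turned out 2.0 kcal/mol too low. The same saddle point presents a barrier of 14.2 kcal/mol for the way back. Counted from the start, the final form is 3.2 kcal/mol lower, and the guess for end minus start, -22.0 kcal/mol, ended up 18.8 kcal/mol too low.

The geometry completes the answer. At the transition state C3 stands opposite P5, and O6 opposite C2. At the saddle point the angle C2-Pd1-O6 comes to 171°; it is 174° at the start and 170° at the end. At the start Pd1-C2 is 1.99 Å, at the saddle point 1.99 Å, at the end 1.98 Å. B4-O6 passes from 1.54 Å through 1.48 Å in the transition state to 1.40 Å. The total of the angles between the oxygens at B4 moves from 333° through 341° at the transition state to 360°. Pd1-C3 is 2.13 Å at the saddle, against 2.34 Å at the start and 2.03 Å at the end, and the guess for the forming bond at the transition state, 2.25 Å, ended up 0.12 Å too long. C3-B4 runs from 1.65 Å at the start to 1.97 Å at the saddle point, and the guess for the breaking bond at the saddle point, 1.85 Å, proved 0.12 Å too short.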